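Start with the groups on and next to the reacting atoms, and read them off this drawing: `CC[CH:5]=[N+:2]=[N-:4].C/[CH:6]=[CH:8]/C=O>>CC[C@@H:5]1[N:2]=[N:4][C@@H:6](C)[C@@H:8]1C=O`. The step drawn here, read from left to right, is a 1,3-dipolar cycloaddition of a diazo compound to an alkene.

What is the left-hand molecule? It is a diazo compound with a chain of C5, N2 and N4. C5 carries an ethyl group and one hydrogen, and a double bond joins it to N2. N2 bears the formal plus charge and is joined by a second double bond to N4, the terminal nitrogen, which bears the formal minus charge. Neither nitrogen carries a substituent.

And the other molecule? It is an unsaturated aldehyde, and C6 and C8 are the two carbons of its double bond. C6 carries a methyl group and one hydrogen. C8 carries one hydrogen and the aldehyde group, whose carbonyl carbon is bonded directly to C8. The double bond is drawn trans, with the methyl group and the aldehyde group on opposite sides.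

Which bonds change? Two new bonds form: C5-C8 links the ethyl-bearing carbon to the aldehyde-bearing carbon, and N4-C6 links the terminal nitrogen to the methyl-bearing carbon. C5-N2 drops to a single bond, and C8-C6 drops to a single bond. And N2-N4? It is drawn as a double bond on both sides of the arrow.

What is new in the product? A five-membered ring of C5, N2, N4, C6 and C8, with a nitrogen-nitrogen double bond inside it and no formal charges. C5 now bears the ethyl group, C6 the methyl group and C8 the aldehyde group, and each of these three carbons keeps one hydrogen and is drawn as a stereocentre.

Counted from the separated molecules; in this class two molecules meet at the saddle point; all at B3LYP-D3(BJ)/def2-SVP in the gas phase, the geometries and harmonic frequencies too. Zero-point energy is what a molecule's vibrations keep at absolute zero; a barrier takes in its change from starting point to saddle point. The barrier goes from 7.5 kcal/mol in electronic energy to 9.3 kcal/mol with zero-point energy: by +1.8 kcal/mol. 641 reactions of the class are counted: their median correction is +1.6 kcal/mol, and four of five run from +1.2 kcal/mol to +2.0 kcal/mol. A margin of 0.4 kcal/mol around the electronic barrier plus 1.6 kcal/mol took in at least four in five of these reactions: keep it for a further reaction. This reaction's own sum, 9.1 kcal/mol, misses the computed 9.3 kcal/mol by 0.2 kcal/mol: inside the margin.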